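Student: Reading only the structures, what sits at each reacting atom in this step, and which bonds change?

Tutor: Let us take the drawing atom by atom, beginning with the groups on the reacting atoms in `COC(C)(C)[CH:9]=[O+:7][BH3-:3]>>COC(C)(C)[CH2:9][O:7][BH2:3]`. As drawn, from left to right, this step is a hydride shift from boron to carbon in the Lewis adduct of a borane and a carbonyl compound. On the left, C9 carries one hydrogen and a double bond to O7, and its other neighbour is a carbon bearing two methyl groups and a methoxy group. O7 carries a formal positive charge and is bonded to B3, which carries a formal negative charge and three hydrogens, H3 among them. The molecule on the right is neutral and has no formal charges. In it, C9 carries two hydrogens, one of them the former H3, and O7 links C9 to B3, which now holds two hydrogens. The new bond is H3-C9. The B3-H3 bond is lost. C9-O7 drops to a single bond.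

The energies are electronic, in the gas phase; a reaction energy is the difference between the reactant and the product, each at its lowest located minimum; the geometries come from B3LYP-D3(BJ)/def2-SVP and stay the same at both levels. This step's reaction energy reads -40.5 kcal/mol at M06-2X/def2-TZVP and -38.2 kcal/mol at ωB97M-V/def2-TZVP, a shift of +2.3 kcal/mol. Among the 253 steps counted for this class, the same change of level shifts the reaction energy by +2.2 kcal/mol in the median, by +1.8 kcal/mol to +2.6 kcal/mol in eight of ten; this step is among those counted and lies inside that span. On a further step of the class, the estimate of the reaction energy at ωB97M-V/def2-TZVP is the value at M06-2X/def2-TZVP plus 2.2 kcal/mol, give or take 0.4 kcal/mol, as far as that span reaches from the median; what the margin covers is the shift's spread among the counted steps, not the error of either level. This step by the rule: -40.5 kcal/mol plus 2.2 kcal/mol comes to -38.3 kcal/mol, where ωB97M-V/def2-TZVP gives -38.2 kcal/mol, a gap of 0.1 kcal/mol, inside the margin.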